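`F/[CH:4]=[CH:6]/[CH:8]=[CH2:2].O=C1C=C(Cl)C(=O)[CH:3]=[CH:7]1`

When the one change in a diene is the group on C4, what else changes from member to member along with the barrier? Getting there takes the shared reaction, then the differences as drawn, then one computed quantity at a time.

What do all four members have in common? Each is a ring closure between a diene and the chlorinated dienophile `O=C1C=CC(=O)C(Cl)=C1`, shown here with its labels for the fluoro member: `F/[CH:4]=[CH:6]/[CH:8]=[CH2:2].O=C1C=C(Cl)C(=O)[CH:3]=[CH:7]1>>O=C1C=C(Cl)C(=O)[C@@H:3]2[CH2:2][CH:8]=[CH:6][C@H:4](F)[C@H:7]12`. The diene runs C2, C8, C6, C4, and the dienophile offers C3 and C7, two neighbouring ring carbons joined by a double bond. Two bonds form: C2-C3 and C4-C7. C8-C6 rises to a double bond. C2-C8 drops to a single bond, C6-C4 drops to a single bond, and C3-C7 drops to a single bond. At the transition state the reacting atoms form a ring of six atoms: C2, C3, C7, C4, C6 and C8. The chlorine stands outside that ring, on a carbon of the dienophile that is separated from C3 by a carbonyl carbon.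

Where do the members differ? The dienes are `[CH2:2]=[CH:8]/[CH:6]=[CH:4]/F` for the fluoro member, `[CH2:2]=[CH:8]/[CH:6]=[CH:4]/Br` for the bromo member, `[CH2:2]=[CH:8]/[CH:6]=[CH:4]/C(F)(F)F` for the trifluoromethyl member and `[CH2:2]=[CH:8]/[CH:6]=[CH:4]/C` for the methyl member. The varied group sits directly on a reacting atom, C4, the diene carbon that bonds to C7. C2, at the opposite end of the diene, is a methylene end in every member. As drawn, the members fall into two pairs. In the fluoro and bromo members a halogen atom is bonded to C4. In the trifluoromethyl and methyl members a carbon is bonded to C4, and that carbon bears three further atoms.

How high is the climb in each case? The level is ωB97M-V/def2-TZVP//B3LYP-D3(BJ)/def2-SVP in the gas phase and the energies are given in electronic energy, unless something else is named; a barrier is counted from the separated molecules. In rising order of the barrier in electronic energy above the separated molecules at ωB97M-V/def2-TZVP//B3LYP-D3(BJ)/def2-SVP in the gas phase: the methyl member, 10.8 kcal/mol; the fluoro member, 13.5 kcal/mol, and the bromo member, 13.8 kcal/mol, about the same; the trifluoromethyl member, 15.6 kcal/mol. Across the series the calculation finds a range of 4.8 kcal/mol between the lowest and the highest value of the barrier in electronic energy above the separated molecules at ωB97M-V/def2-TZVP//B3LYP-D3(BJ)/def2-SVP in the gas phase in the series.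

Now the other side of the step. In the fluoro member the product is `O=C1C=C(Cl)C(=O)[C@@H:3]2[CH2:2][CH:8]=[CH:6][C@H:4](F)[C@H:7]12`, with the double bond between C8 and C6 and the fluorine on C4, now bonded to C7. How does the energy of this ring closure compare from member to member? In rising order of the reaction energy in electronic energy between the separate, relaxed molecules of the two sides at ωB97M-V/def2-TZVP//B3LYP-D3(BJ)/def2-SVP in the gas phase: the fluoro member, -45.7 kcal/mol, and the bromo member, -44.7 kcal/mol, about the same; the trifluoromethyl member, -42.4 kcal/mol, and the methyl member, -42.3 kcal/mol, about the same.

Next, the transition states themselves. How far have the two new bonds come when the top of the climb is reached? The bond orders are of Wiberg's kind, in the IAO basis and the charges are IAO charges, at B3LYP-D3(BJ)/def2-SVP. The transition state is early in all four members. For the two members with a carbon on C4, the two forming bonds have made 37% of their change in bond order on average at the transition state of the methyl member, and the two forming bonds have made 35% of their change in bond order on average at the transition state of the trifluoromethyl member. For the two with a halogen on C4, the two forming bonds have made 34% of their change in bond order on average at the transition state of the fluoro member, and the two forming bonds have made 36% of their change in bond order on average at the transition state of the bromo member.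

How evenly do C2-C3 and C4-C7 share that change? In rising order of the synchronicity at the transition state: the methyl member, 0.84, and the bromo member, 0.85, about the same; the fluoro member, 0.92; the trifluoromethyl member, 0.98. One member has a fact of its own here: at the transition state of the trifluoromethyl member, C2-C3 and C4-C7 are about equally far along.

Which atoms carry the charge at this point? Take C2 at the free end of the diene, in the pairs as drawn. The optimised structures have C2 with a charge of -0.24 e at the transition state of the fluoro member and C2 with a charge of -0.23 e at the transition state of the bromo member. Beside them stand C2 with a charge of -0.22 e at the transition state of the trifluoromethyl member and C2 with a charge of -0.23 e at the transition state of the methyl member.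

C7, the partner of C4 in the second new bond, comes next. The calculation places C7 with a charge of -0.20 e at the transition state of the fluoro member and C7 with a charge of -0.18 e at the transition state of the bromo member. The other pair has C7 with a charge of -0.17 e at the transition state of the trifluoromethyl member and C7 with a charge of -0.19 e at the transition state of the methyl member.

That leaves C4, the atom that bears the varied group. In rising order of the charge on C4 at the transition state: the bromo member, -0.18 e, and the trifluoromethyl member, -0.16 e, about the same; the methyl member, -0.06 e; the fluoro member, 0.20 e. Does the charge on C4 go along with the barrier?

Among the four members, in three of the four pairs that differ in both, the lower barrier in electronic energy above the separated molecules at ωB97M-V/def2-TZVP//B3LYP-D3(BJ)/def2-SVP in the gas phase goes with the more positive charge on C4 at the transition state, in the other one with the more negative; in one further pair the barrier differs though that charge does not.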